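Look at what sits on the reacting atoms in `N#C[C:1]1=[CH:9][CH:3]=[CH:2]C1.CC[CH:7]=[S:6]>>CC[C@@H:7]1[C@H:2]2C[C@:1](C#N)([CH:9]=[CH:3]2)[S:6]1`. C1, one end of the diene, carries the cyano group. C2, the other end, carries a hydrogen, and the ring methylene lies between C1 and C2. On the other partner, C7 carries the ethyl group and a hydrogen, and it is double-bonded to S6.

The step drawn here, read from left to right, is a hetero-Diels-Alder reaction of a diene with a thiocarbonyl compound.

Which bonds change as drawn? C2-C7 forms and C1-S6 forms. C7-S6 drops to a single bond, C2-C3 and C9-C1 each drop to a single bond, and C3-C9 rises to a double bond. At the transition state the reacting atoms form a ring of six atoms, and the arrangement is endo.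

The saddle point and the minima on both sides were optimised at B3LYP-D3(BJ)/def2-SVP, and every other level named below is a single point on those structures. Here the level is B3LYP-D3(BJ)/def2-SVP in the gas phase, energies are told in electronic energy and a barrier is measured from the separated molecules, save where something else is named. Two questions are open. What does each change of level do to the barrier, and how high is the barrier at each level?

Take the shifts, beginning with the dispersion term. At B3LYP-D3(BJ)/def2-SVP, in electronic energy, the D3(BJ) dispersion term lowers the barrier, counted from the separated molecules, by 10.2 kcal/mol. Three further levels remain. A change of density functional at the same basis set comes next: going from B3LYP-D3(BJ)/def2-SVP to PBE0-D3(BJ)/def2-SVP//B3LYP-D3(BJ)/def2-SVP, in electronic energy in the gas phase, lowers the barrier, counted from the separated molecules, by 2.0 kcal/mol. Another density functional at that basis set follows: going from B3LYP-D3(BJ)/def2-SVP to ωB97X-D/def2-SVP//B3LYP-D3(BJ)/def2-SVP, in electronic energy in the gas phase, raises the barrier, counted from the separated molecules, by 5.2 kcal/mol. The last of the three changes the basis set as well: going from B3LYP-D3(BJ)/def2-SVP to ωB97X-D/def2-TZVP//B3LYP-D3(BJ)/def2-SVP, in electronic energy in the gas phase, raises the barrier, counted from the separated molecules, by 8.6 kcal/mol.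

With the shifts told, where do the barriers themselves stand? The level of the optimisation gives a 3.2 kcal/mol barrier at B3LYP-D3(BJ)/def2-SVP in the gas phase, in electronic energy, above the separated molecules. Its counterpart with the dispersion term removed comes out with a 13.4 kcal/mol barrier at B3LYP/def2-SVP//B3LYP-D3(BJ)/def2-SVP in the gas phase, in electronic energy, above the separated molecules.

The next level carries two numbers for this saddle point, a 1.2 kcal/mol barrier at PBE0-D3(BJ)/def2-SVP//B3LYP-D3(BJ)/def2-SVP in the gas phase, in electronic energy, above the separated molecules and a 6.5 kcal/mol barrier at PBE0-D3(BJ)/def2-SVP//B3LYP-D3(BJ)/def2-SVP in the gas phase, in electronic energy, above the complex of the two partners. One caution: in a basis of this size each partner borrows the other's basis functions once the two are close, which lowers the complex and the transition state by a few kcal/mol against the separated molecules (basis-set superposition).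

The remaining two levels complete the series. One of them assigns the step an 8.4 kcal/mol barrier at ωB97X-D/def2-SVP//B3LYP-D3(BJ)/def2-SVP in the gas phase, in electronic energy, above the separated molecules. The other, with its changed basis set, assigns it an 11.8 kcal/mol barrier at ωB97X-D/def2-TZVP//B3LYP-D3(BJ)/def2-SVP in the gas phase, in electronic energy, above the separated molecules.

One question is left: what energy separates the two sides of the drawn step, level by level? The level of the optimisation gives a reaction energy of -24.2 kcal/mol at B3LYP-D3(BJ)/def2-SVP in the gas phase, in electronic energy, between the separate, relaxed molecules of the two sides. Its counterpart with the dispersion term removed has a reaction energy of -14.1 kcal/mol at B3LYP/def2-SVP//B3LYP-D3(BJ)/def2-SVP in the gas phase, in electronic energy, between the separate, relaxed molecules of the two sides. The calculation continues with a reaction energy of -33.1 kcal/mol at PBE0-D3(BJ)/def2-SVP//B3LYP-D3(BJ)/def2-SVP in the gas phase, in electronic energy, between the separate, relaxed molecules of the two sides. Next stands a reaction energy of -28.5 kcal/mol at ωB97X-D/def2-SVP//B3LYP-D3(BJ)/def2-SVP in the gas phase, in electronic energy, between the separate, relaxed molecules of the two sides. The series closes with a reaction energy of -24.1 kcal/mol at ωB97X-D/def2-TZVP//B3LYP-D3(BJ)/def2-SVP in the gas phase, in electronic energy, between the separate, relaxed molecules of the two sides.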